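Each of these two molecules carries one carbon-nitrogen double bond with a methyl group on the nitrogen, and they differ at the carbon end: one has a methyl group there, the other a hydroxyl group. The reaction as drawn is `C/[N:5]=[CH:4]/C.C/[N:7]=[CH:6]/O>>C[N:7]1[CH:6](O)[N:5](C)[CH:4]1C`. What is called its class here: steps of two public data sets, computed anew, whose bonds form, break and change in order between the same elements and in the same pattern as this one's.

Take the imine `C/[N:5]=[CH:4]/C`. N5 carries its methyl group, and C4 carries a methyl group and a hydrogen. The other molecule is `C/[N:7]=[CH:6]/O`. N7 carries its methyl group, and C6 carries a hydroxyl group and a hydrogen. Neither molecule has a formal charge, and the product has none either. Four atoms do the work here: C4, N5, C6 and N7. Each of the two carbons is joined to a nitrogen in its own molecule, and each has to pick up the nitrogen of the other molecule.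

The bond changes are easy to read from the drawing. C6-N5 forms, and N7-C4 forms as well. C6-N7 drops to a single bond. C4-N5 drops to a single bond. Nothing leaves, and no hydrogen changes place: the hydroxyl group keeps its hydrogen and stays on its carbon, and the two molecules simply add to one another.

What is new in the product `CC1N(C)C(O)N1C` is its ring of four atoms, with carbon and nitrogen in turn, all joined by single bonds. One ring carbon now bears the hydroxyl group and a hydrogen, the other ring carbon a methyl group and a hydrogen, and each ring nitrogen bears a methyl group.

Geometries from B3LYP-D3(BJ)/def2-SVP; on them electronic energies in the gas phase, barriers from the separated molecules. The barrier of this step: 59.6 kcal/mol at M06-2X/def2-TZVP; 58.6 kcal/mol at ωB97M-V/def2-TZVP; the move, -1.0 kcal/mol. Eight of ten of the 31 steps of its class computed alike show a move between -1.6 kcal/mol and -0.9 kcal/mol, with a median of -1.2 kcal/mol: this step lies inside that span. In eight of ten or more of these steps the class's median, added to the barrier at M06-2X/def2-TZVP, gave the barrier at ωB97M-V/def2-TZVP to within 0.4 kcal/mol: on a next step of the class computed alike allow for that much. This step's own sum, 58.4 kcal/mol, misses its barrier at ωB97M-V/def2-TZVP by 0.2 kcal/mol: within the allowance; with nothing added the two barriers lie 1.0 kcal/mol apart; this step is one of the 31 steps counted.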